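Look at what is drawn on the board: `FC(F)(F)c1ccc([C@@](c2ccccc2)(c2cncnc2)[OH:3])cc1.CN(C)c1cc[n+:6]([C:9](C)=O)cc1.CC(=O)[O-:7]>>C[C:9](=O)[O:3][C@@](c1ccccc1)(c1ccc(C(F)(F)F)cc1)c1cncnc1.CC(=O)[OH:7].CN(C)c1cc[n:6]cc1`. On the left stand three species. The substrate carries a hydroxyl group, O3-H3, on a carbon that bears a phenyl ring, a ring with a trifluoromethyl group and a pyrimidine ring. The acetyl dimethylaminopyridinium is a cation, with the acetyl carbon C9 bonded to the ring nitrogen N6. The acetate is an anion and brings O7. On the right, O3 is bonded to C9 in an ester, the former H3 sits on O7, and N6 is a neutral ring nitrogen. Which bonds must change? O3-C9 and H3-O7 form, while C9-N6 and O3-H3 break.

In kind, the step is an acyl transfer from an acyl pyridinium ion to an alcohol, with a carboxylate taking the proton.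

Now put yourself in the place of somebody with no computer. The forecaster saw the structures, the changing bonds, the method and what was asked, but no number. What should set the barrier? The forecaster pictured O3 attacking C9 and the acetate taking H3 as a general base. It reasoned that in the gas phase the reactants would lie as a tight ion pair. The forecaster argued that reaching the transition state would mean reorganising that contact, and that the barrier would not vanish. It thought the dimethylamino group would stabilise the cation and make C9 less electrophilic, which should raise the barrier somewhat. The forecaster judged that three aryl rings on the carbinol carbon would hinder O3 in its approach to C9. It expected the pyrimidine ring and the trifluoromethyl-substituted ring to offset part of that cost by making the hydroxyl group more acidic. From all this it guessed one figure for the barrier.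

And the geometry? The forecaster expected hindrance to keep O3-C9 long at the saddle point and clearly longer than a finished tetrahedral bond. It reasoned that negative charge on oxygen would build only as the bond formed, which should tie the proton transfer to the addition. The forecaster expected a proton well advanced toward the acetate, because the ion pair in the gas phase should favour neutralising charge, and that should stretch O3-H3.

Now to the calculation. A neural network potential named OrbMol v2 supplied both geometries and energies. The potential imitates ωB97M-V with def2-TZVPD. A small network taught on similar steps at the potential's target DFT level corrected each electronic energy. Counting starts at the minimum on the reactant side, in gas-phase electronic energy; at the start of the path the molecules form one complex.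

What is the energy balance of the step? Overall you are looking at an energy of reaction of -17.2 kcal/mol, from one end of the path to the other, with the products together as one complex. And how high is the barrier? The calculation shows a barrier of 12.7 kcal/mol. The blind forecast of 14.0 kcal/mol for the barrier came out 1.3 kcal/mol too high. A single conformer and arrangement of the partners was followed, and a lower one is not ruled out.

What does the transition state look like? Bond orders are Wiberg values, computed with GFN2-xTB. Around the hydroxyl oxygen you read O3-C9 with a bond order of 0.37 in the transition state and O3-H3 with a bond order of 0.13. The other two bonds show H3-O7 with a bond order of 0.71 and C9-N6 with a bond order of 0.82.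

Now the lengths. For the bond to the ring nitrogen, compare a C9-N6 distance of 1.45 Å at the reactant end with C9-N6 at 1.53 Å at the transition state. On the acetate side, the optimised structures have H3-O7 at 1.03 Å at the saddle and an H3-O7 distance of 1.01 Å at the product end of the path. Take the ester bond next, with O3-C9 measuring 1.35 Å at the path's product end and an O3-C9 distance of 1.95 Å at the saddle. The guess of 1.75 Å for O3-C9 was 0.20 Å too short. That leaves the hydroxyl group, with an O3-H3 distance of 1.01 Å at the reactant end of the path and an O3-H3 distance of 1.56 Å in the transition state. The forecast of 1.20 Å for O3-H3 lay 0.36 Å too short. The electronic energies contain no zero-point energy, and a hydrogen moves in this step. A hydrogen bond that is not drawn joins the former H3 to N6 at the end. The path ends with the pyridine off the carbon, and a shallow adduct in between cannot be ruled out at the reference level.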